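`COC(=O)[N:8]=[N+:9]=[N-:5].FC(F)(F)OC[C:1]#[CH:3]`

N8-C3 and N5-C1 are the two bonds to make in `COC(=O)[N:8]=[N+:9]=[N-:5].FC(F)(F)OC[C:1]#[CH:3]>>COC(=O)[n:8]1[n:9][n:5][c:1](COC(F)(F)F)[cH:3]1`. N8 carries the ester group of the azide `COC(=O)[N:8]=[N+:9]=[N-:5]`, N5 is its terminal nitrogen, and N9 stands between them. On the alkyne side, C3 is the terminal carbon with its hydrogen, and C1 is the inner carbon, joined to a methylene. That methylene is where the two reactions part ways. In one partner it bears the trifluoromethoxy group, `[CH:3]#[C:1]COC(F)(F)F`; in the other it bears the oxazol-2-yl group, `[CH:3]#[C:1]Cc1ncco1`. The azide is common to both. The varied group sits on no reacting atom but on a neighbour of one: the methylene lies between it and C1.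

Anyone making these two products wants to know three things. How high is the barrier in each case? How do the two new bonds stand at the transition state, taken one at a time? And where does each reaction end up?

Unless something else is named, barriers are counted from the separated molecules and given in electronic energy, in the gas phase, at ωB97M-V/def2-TZVP//B3LYP-D3(BJ)/def2-SVP. In the calculation, going from the trifluoromethoxy member to the oxazol-2-yl member raises the barrier in electronic energy above the separated molecules at ωB97M-V/def2-TZVP//B3LYP-D3(BJ)/def2-SVP in the gas phase by 1.4 kcal/mol, from 19.0 kcal/mol to 20.4 kcal/mol.

Now the transition states. The bond orders are of Wiberg's kind, in the IAO basis and the charges are IAO charges, at B3LYP-D3(BJ)/def2-SVP. C1 is the carbon attached to the methylene with the varied group. The question there is how long N5-C1 is in each member. N5-C1 at the transition state of the trifluoromethoxy member, 2.21 Å, is longer than that bond at the transition state of the oxazol-2-yl member, 2.17 Å. On that carbon the calculation has C1 with a charge of -0.06 e at the transition state of the trifluoromethoxy member, beside C1 with a charge of -0.04 e at the transition state of the oxazol-2-yl member.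

Then comes the other new bond, N8-C3, between the terminal carbon of the alkyne and the nitrogen with the ester group. The two members are about the same in the N8-C3 distance, the charge on N8, the charge on N5 and the charge on C3, all at the transition state.

How evenly do the two bonds form within each member? Taken separately, N5-C1 at the transition state of the trifluoromethoxy member, 2.21 Å, is longer than N8-C3, 2.17 Å, while N8-C3 at the transition state of the oxazol-2-yl member, 2.20 Å, and N5-C1, 2.17 Å, are about the same. Which bond has come further in each? N8-C3 and N5-C1 are about equally far along at the transition state of the trifluoromethoxy member, and at the transition state of the oxazol-2-yl member, N5-C1 and N8-C3 are about equally far along. Along the path as a whole, the transition state is early in both members.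

Both reactions end in a triazole ring, `COC(=O)[n:8]1[cH:3][c:1](COC(F)(F)F)[n:5][n:9]1` and `COC(=O)[n:8]1[cH:3][c:1](Cc2ncco2)[n:5][n:9]1`, with the ester group on N8 and the methylene on C1. What energy goes with that ring closure? The reaction energy in electronic energy between the separate, relaxed molecules of the two sides at ωB97M-V/def2-TZVP//B3LYP-D3(BJ)/def2-SVP in the gas phase for the trifluoromethoxy member, -69.1 kcal/mol, and that for the oxazol-2-yl member, -69.5 kcal/mol, are about the same.

A second pair of barriers remains: the barrier in electronic energy above the separated molecules at B3LYP-D3(BJ)/def2-SVP in the gas phase for the trifluoromethoxy member, 12.2 kcal/mol, is lower than that for the oxazol-2-yl member, 13.6 kcal/mol.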